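How high is the barrier for this ring closure, and how far apart are the two reacting carbons at the transition state? The step as drawn: `c1c(N2CCN(CC2)C)ccc(Nc2cc(ncn2)N(C(N(C[CH:4]=[CH2:7])c2c(Cl)c(OC)cc([c:2]2)OC)=O)C)c1>>N1(c2[c:2]([CH2:7][CH:4]C1)c(OC)cc(OC)c2Cl)C(N(c1cc(Nc2ccc(cc2)N2CCN(CC2)C)ncn1)C)=O`. The reaction is a six-membered ring closure by an aryl radical on an allyl group.

Reading the reactant: C2 is the ring carbon with the open valence. One neighbour on the ring carries a methoxy group and the other carries the nitrogen. Chlorine sits on the ring carbon beyond that nitrogen. The same nitrogen holds the allyl group, with C7 as its terminal methylene and C4 as the alkene carbon bonded to it. A carbonyl group links this nitrogen to a second nitrogen, which carries a methyl group and the pyrimidine ring.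

Bond bookkeeping: C7-C2 forms, and C7-C4 becomes a single bond. Nothing breaks as drawn. In the product, the open valence is on C4.

So, two questions for the saddle point. How much distance is left between C7 and C2? And how much has the alkene bond stretched? The optimised structure shows a C7-C2 separation of 2.40 Å in the transition structure and C7-C4 measuring 1.34 Å at the saddle point. For comparison, the reactant has C7-C4 measuring 1.32 Å at the path's start. The new ring in the product has C7-C2 of length 1.51 Å at the product end of the path and C7-C4 measuring 1.48 Å at the end of the path.

Now the energies: numbers mean gas-phase free energy (low modes after Grimme, 298 K, 1 atm), measured from the minimum at the start of the path. The energies and coordinates rest on OrbMol v2 (a neural network potential). How high is the climb? The closure comes out with a barrier of 4.4 kcal/mol. And where does the product lie? This step has a reaction energy of -40.3 kcal/mol, between the minima at either end. A single initial conformer lies behind the barrier. The potential was trained to match ωB97M-V with def2-TZVPD.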